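Which way round does the new ring close when these two molecules meet?

Begin with the ring of five atoms in which the bonds change, and read those atoms off the labelled structures `COC(=O)C[N+:6](=[CH2:5])[O-:1]` and `COC[C:8]#[C:4]C`. The molecule with nitrogen offers a chain of three atoms: C5 is a methylene end, doubly bonded to N6, and O1 hangs on N6. As drawn, N6 bears a positive formal charge and O1 a negative one, and N6 also carries the side chain with the ester group. The other molecule offers two atoms, C8 and C4, joined by a triple bond. C8 bears the methoxymethyl group and C4 bears a methyl group.

The two ends of the chain, C5 and O1, each need a carbon of the triple bond, and that can happen in two ways. Path 1 is drawn as `COC(=O)C[N+:6](=[CH2:5])[O-:1].COC[C:8]#[C:4]C>>COC[C:8]1=[C:4](C)[CH2:5][N:6](CC(=O)OC)[O:1]1`: C5-C4 forms, and O1-C8 forms. The methyl group then stands next to C5 in the ring, and the methoxymethyl group next to O1. Path 2 is drawn as `COC(=O)C[N+:6](=[CH2:5])[O-:1].COC[C:8]#[C:4]C>>COC[C:8]1=[C:4](C)[O:1][N:6](CC(=O)OC)[CH2:5]1`: C5-C8 forms, and O1-C4 forms. Here the two groups have changed places. On either path, C5-N6 drops to a single bond and C4-C8 drops to a double bond.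

So the questions are these. How long are the new bonds at each transition state? How high is each barrier above the common starting point? And what differs between the two saddle points?

For any talk of charges and of progress along a path, note that bond orders are Wiberg bond orders in the IAO basis and charges are IAO charges, at B3LYP-D3(BJ)/def2-SVP. On progress, the transition state is early in both paths. Take the pairing of C5 with C4 and O1 with C8: the optimised structure has C5-C4 at 2.17 Å and O1-C8 at 2.17 Å at the transition state of path 1. Now the opposite pairing, C5 with C8 and O1 with C4: its saddle point shows C5-C8 at 2.22 Å and O1-C4 at 2.16 Å at the transition state of path 2.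

How high do these two structures stand? Both start from the same pair of molecules, and unless the sentence names something else, read every energy as electronic energy at ωB97M-V/def2-TZVP on geometries from B3LYP-D3(BJ)/def2-SVP in the gas phase and every barrier as measured from the separated molecules. In the calculation, the barrier in electronic energy above the separated molecules at ωB97M-V/def2-TZVP//B3LYP-D3(BJ)/def2-SVP in the gas phase on path 2, 9.0 kcal/mol, and that on path 1, 9.8 kcal/mol, are about the same. Set side by side, the barrier in electronic energy above the separated molecules at ωB97M-V/def2-TZVP//B3LYP-D3(BJ)/def2-SVP in the gas phase of path 1 and that of path 2 lie 0.8 kcal/mol apart, which counts as about the same. On the question of the opening line, path 2 and path 1 lie too close to name a winner.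

Next, the charges at the two saddle points. For the atoms of the chain, the two paths are about the same in the charge on C5 and the charge on O1, all at the transition state. That leaves the two carbons of the triple bond. One saddle point carries C4 with a charge of -0.08 e at the transition state of path 1 and C8 with a charge of -0.03 e. The other carries C4 with a charge of 0.02 e at the transition state of path 2 and C8 with a charge of -0.14 e.

What about the finished rings? They are `COCC1=C(C)CN(CC(=O)OC)O1` from path 1 and `COCC1=C(C)ON(CC(=O)OC)C1` from path 2, and the reaction energy in electronic energy between the separate, relaxed molecules of the two sides at ωB97M-V/def2-TZVP//B3LYP-D3(BJ)/def2-SVP in the gas phase on path 1, -53.9 kcal/mol, is higher than that on path 2, -56.1 kcal/mol. For the two saddle points as their own geometry method scores them, the barrier in electronic energy above the separated molecules at B3LYP-D3(BJ)/def2-SVP in the gas phase on path 2, 2.4 kcal/mol, and that on path 1, 2.7 kcal/mol, are about the same.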